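`COC(=O)[N-:1]/[N+:6](C)=[N:3]/C.C1CC1[C:7]#[CH:8]>>COC(=O)[N:1]1[N:6](C)[N:3](C)[C:7](C2CC2)=[CH:8]1`

`C/[N:3]=[N+:6](\C)[N-:1]C(=O)C(F)(F)F.C1CC1[C:7]#[CH:8]>>C[N:3]1[N:6](C)[N:1](C(=O)C(F)(F)F)[CH:8]=[C:7]1C1CC1`

One class holds both reactions shown: taken from left to right as drawn, either one is a 1,3-dipolar cycloaddition of an azimine to an alkyne.

Same in both members: the alkyne partner, with the cyclopropyl ring on C7 and a hydrogen on C8, and the azimine chain N3, N6, N1, with a methyl group on N3 and another on N6. The left-hand side of each reaction is two separate molecules, that azimine and the alkyne, and the azimine has a formal positive charge on N6 and a formal negative charge on N1. The right-hand side is one neutral molecule with a five-membered ring running N1, N6, N3, C7, C8 and back to N1. Two bonds form, the same two in both members: N3-C7 and N1-C8. So in the ring N3 is bonded to the carbon with the cyclopropyl ring, and N1 to the carbon with the hydrogen. N3-N6, double on the left, drops to a single bond. C7-C8, triple on the left, becomes a double bond. Nothing comes apart: every pair of atoms bonded on the left is still bonded on the right.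

The changed group sits on N1, on both sides of the arrow: a methoxycarbonyl group in the methoxycarbonyl member, a trifluoroacetyl group in the trifluoroacetyl member. N1 is itself an atom whose bonds change, so the group stands directly on a reacting atom through its carbonyl carbon. What differs between the members is attached to that carbonyl carbon: a methoxy group in one, a trifluoromethyl group in the other.

The level B3LYP-D3(BJ)/def2-SVP and the gas phase are common to the four reaction energies; lower means further towards the negative; at 1.0 kcal/mol or less apart, two reaction energies are too close to call; right-hand side less left-hand side, taken between the separate, relaxed molecules of the two sides: that is either member's reaction energy; reactants and products keep the structures optimised at B3LYP-D3(BJ)/def2-SVP, where their harmonic frequencies are computed as well; zero-point correction means adding, for each molecule, the energy that its harmonic vibrations keep at absolute zero.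

The methoxycarbonyl member's reaction energy in electronic energy amounts to -64.7 kcal/mol, the trifluoroacetyl member's to -65.9 kcal/mol: the trifluoroacetyl member is lower in reaction energy by 1.2 kcal/mol.

The reaction energies in the zero-point-corrected energy are -60.6 kcal/mol (the methoxycarbonyl member) and -61.6 kcal/mol (the trifluoroacetyl member); with a difference of 1.0 kcal/mol no lower member is named.

The trifluoroacetyl member's reaction energy less the methoxycarbonyl member's equals the energy of an exchange on paper, in which the trifluoroacetyl member's reaction runs forwards and the methoxycarbonyl member's backwards.

Between electronic energy and the zero-point-corrected energy the shifts in reaction energy are +4.1 kcal/mol for the methoxycarbonyl member, +4.3 kcal/mol for the trifluoroacetyl member; the difference between the two changes by 0.2 kcal/mol, from -1.2 kcal/mol to -1.0 kcal/mol.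

For 570 pairs from 377 reactions of the class, one reaction energy shifts by 4.0 kcal/mol and a pair's difference by 0.2 kcal/mol (median sizes); in eight pairs out of ten the difference changes by 0.4 kcal/mol at most; for the 447 pairs that can be ranked in electronic energy, the ranking in the zero-point-corrected energy is the same in 431, reversed in none and too close to call in 16; this pair is part of that count.

For a pair of the class that was not counted, carry the difference in electronic energy over unchanged; eight times out of ten the difference in the zero-point-corrected energy lies within 0.4 kcal/mol of that; the lower member stays the lower in 431 of 447 pairs that can be ranked; the 0.2 kcal/mol of a difference compares with 4.0 kcal/mol for a reaction energy on its own: at least double; the counts compare one setting with the other and give no verdict on the harmonic treatment.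

This pair's own difference changes by 0.2 kcal/mol between the two settings, within the rule's 0.4 kcal/mol; in electronic energy the lower reaction energy belongs to the trifluoroacetyl member; in the zero-point-corrected energy the call is too close.

How often such an estimate holds was counted on some computed cases of the class; for further cases it may hold less often.

On the same geometries the more reliable ωB97M-V/def2-TZVP gives electronic reaction energies of -63.6 kcal/mol for the methoxycarbonyl member and -63.5 kcal/mol for the trifluoroacetyl member. By those values the two reaction energies are too close to rank.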